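`C[C@:8]1(c2ccc([N+](=O)[O-])cc2)[CH2:2][C:5](=O)[O:9]1>>C[C:8](c1ccc([N+](=O)[O-])cc1)=[CH2:2].O=[C:5]=[O:9]`

`CCC[C@@:8]1(C)[CH2:2][C:5](=O)[O:9]1>>CCC[C:8](C)=[CH2:2].O=[C:5]=[O:9]`

Each of the two reactions drawn here, read from left to right, is a loss of carbon dioxide from a beta-lactone ([2+2] cycloreversion to an alkene).

What stays the same in both reactions is the ring and the way it comes apart. The reactant of the 4-nitrophenyl member and that of the propyl member are each a beta-lactone, a four-membered ring of three carbon atoms and one oxygen atom. Going round the ring, the quaternary carbon C8 is joined to the methylene carbon C2, C2 to the carbonyl carbon C5, C5 to the ring oxygen O9, and O9 back to C8. Two bonds break, C2-C5 and C8-O9. The ring atoms that stay bonded to each other are the pairs C2 and C8, and C5 and O9: C2-C8 rises to a double bond, and O9-C5 rises to a double bond. C5 keeps its carbonyl oxygen and, with O9, leaves as carbon dioxide. The other product is an alkene between C8 and C2, with C2 as its methylene end. C8 carries a methyl group in both members.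

The one group that is changed also stands on C8, an atom that loses a bond in the reaction. In the 4-nitrophenyl member it is a benzene ring, attached to C8 through one ring carbon and bearing a nitro group at the opposite ring position. In the propyl member it is an unbranched chain of three carbons, attached to C8 through its end carbon. In each alkene the group remains on C8.

A gap is called only where it is larger than 1.0 kcal/mol; the kind of energy and the medium stay the same throughout: electronic energy, in the gas phase; the zero of both barriers is the reactant at its lowest located minimum; no structure is optimised anew for either level: the geometries are those of B3LYP-D3(BJ)/def2-SVP.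

The barriers at M06-2X/def2-TZVP are 40.1 kcal/mol for the 4-nitrophenyl member and 38.4 kcal/mol for the propyl member; the propyl member's is the lower by 1.7 kcal/mol.

At ωB97M-V/def2-TZVP the calculation gives 39.4 kcal/mol for the 4-nitrophenyl member and 38.0 kcal/mol for the propyl member; the gap is 1.4 kcal/mol, and the lower barrier is the propyl member's.

Set against M06-2X/def2-TZVP, ωB97M-V/def2-TZVP moves the 4-nitrophenyl member's barrier by -0.7 kcal/mol and the propyl member's by -0.4 kcal/mol; the gap, the propyl member's barrier less the 4-nitrophenyl member's, goes from -1.7 kcal/mol to -1.4 kcal/mol: a move of 0.3 kcal/mol.

With 196 pairs of 106 reactions of this class counted, 0.6 kcal/mol is the median size of a barrier's move and 0.3 kcal/mol that of a gap's; eight of ten gaps move by 0.5 kcal/mol or less; among the 145 pairs with a called gap at M06-2X/def2-TZVP the order is the same at ωB97M-V/def2-TZVP for 139, the other way round for none and too close to call for 6; the count holds this pair too.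

Where a further pair of the class comes in, the gap at M06-2X/def2-TZVP stands for the gap at ωB97M-V/def2-TZVP, give or take 0.5 kcal/mol in eight cases of ten; the barriers themselves move at least twice as far: 0.6 kcal/mol in the median against 0.3 kcal/mol; these numbers are on the change of level alone, not on how true either level is.

With 0.3 kcal/mol, the move of this pair's gap lies within the 0.5 kcal/mol that eight of ten keep; the propyl member has the lower barrier at M06-2X/def2-TZVP and at ωB97M-V/def2-TZVP alike: the order holds.

How often such an estimate holds was counted on some computed cases of the class; for further cases it may hold less often.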